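`[Pd+:3]<-1([C@H:2](C(OC)=O)[CH2:6]c2ccc(/C(Nc3ccc(OC)c(c3)CSC3CCCC3)=N\[H])s2)<-[P:1](c2c(cccc2)[P:5]1(C)C)(C)C`

A: On both sides of the step the ring through P1 and P5 stays on Pd3, the ester stays on C2, and the thiophene ring stays on C6 with its amidine arm and its aryl tail bearing methoxy and cyclopentyl sulfide groups.

B: The step reads `[Pd+:3]<-1([C@H:2](C(OC)=O)[CH2:6]c2ccc(/C(Nc3ccc(OC)c(c3)CSC3CCCC3)=N\[H])s2)<-[P:1](c2c(cccc2)[P:5]1(C)C)(C)C>>[PdH+:3]<-1<-2(<-[P:1](c3c(cccc3)[P:5]1(C)C)(C)C)<-[CH:6](c1sc(cc1)/C(Nc1ccc(OC)c(CSC3CCCC3)c1)=N\[H])=[CH:2]2C(=O)OC`.

A: What happens here is the loss of a beta hydrogen from a cationic palladium alkyl to the metal.

B: At the start Pd3 holds bis(dimethylphosphino)benzene, and the whole is a singly charged cation, treated without a counterion.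

A: Both geometries and energies were computed with OrbMol v2, which is a neural network potential.

B: C2 is bonded to Pd3 as well. Though it is not drawn, at the start H6 and C6 are already held by Pd3, an agostic contact.

A: And across the step? 

B: In the drawing Pd3-H6 forms while C6-H6 breaks; C6 joins Pd3 as part of the bound alkene. The bound alkene ends with its two groups on opposite sides of the double bond. At the start C2 stands across Pd3 from P1, at the end the former H6 from P5; rearranged forms were left out.

A: Tell the forecast first. The forecaster saw the structures, the kind of step and a remark on the starting form, and no number.

B: The forecaster reasoned that the start was already far along the path, with C6-H6 held side-on to Pd3 and stretched, so that only a short slide of H6 onto the metal remained. It judged that this would cost little, since the cationic metal seeks electrons strongly and the agostic contact had already paid for much of the bond breaking. It thought the compact, strongly donating chelate would add little crowding and would support a hydride. It counted the thienyl group on C6 as a help, able to stabilise positive character at C6 and to conjugate with the new double bond, and it took the ester on C2 as making the alkene a good acceptor of electron density from the metal. Against that it set the hydride opposite a phosphine, an unfavourable pairing of strong donors, and the tendency of the agostic form to lie a little below the hydride at cationic palladium, and it settled on a slightly uphill step. With the saddle lying near the product in energy, it judged the saddle late, with Pd3-H6 almost formed and C6-H6 well stretched.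

A: OrbMol v2 imitates ωB97M-V/def2-TZVPD, and a small network trained at this level on similar steps corrected the electronic energies.

B: On to the energies, then.

A: Barriers start from the starting form, as gas-phase electronic energy, unless noted.

B: The computation gives a saddle point 4.1 kcal/mol above the start in electronic energy.

A: The barrier is that of a single starting conformer.

B: For the barrier in electronic energy the guess was 5.0 kcal/mol, 0.9 kcal/mol too high.

A: The end lies 1.0 kcal/mol above the start in electronic energy. On the end minus the start in electronic energy the forecaster said 3.0 kcal/mol, which is 2.0 kcal/mol too high.

B: Electronic energies hold no zero-point energy, while a hydrogen moves in this step. This step has a free energy barrier of 3.9 kcal/mol at 298 K and one atmosphere (Grimme's treatment of low modes), and the free energy of the step at 298 K comes to 1.3 kcal/mol.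

A: Thermal terms come from the potential without the correction.

B: And the geometry? At the saddle point Pd3-H6 is 1.60 Å, after the step 1.58 Å. For Pd3-H6 at the transition state the guess, 1.60 Å, equals what was computed. C6-H6 runs from 1.20 Å before the step to 1.71 Å at the transition state. For C6-H6 in the transition structure the guess stood at 1.48 Å, 0.23 Å too short.

A: Pd3-C6 runs from 2.32 Å before the step to 2.28 Å in the transition structure. Pd3-C2 is 2.05 Å before the step, 2.15 Å in the transition state and 2.28 Å after the step. C2-C6 is 1.41 Å at the saddle, against 1.49 Å before the step and 1.37 Å after the step. Pd3-P5 is 2.24 Å before the step, 2.31 Å at the saddle point and 2.34 Å after the step, and before the step Pd3-P1 is 2.32 Å, at the saddle point 2.27 Å, after the step 2.22 Å.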